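Reading `COC(=O)[C:6]1=[C:1]([N+](=O)[O-])[C@@H:8]2CC[C@H:3]1[C:5]2=[O:9]>>COC(=O)[C:6]1=[CH:3]CC[CH:8]=[C:1]1[N+](=O)[O-].[C-:5]#[O+:9]` from the left: the nitro group sits on C1 and the methyl ester group on C6, and these two carbons share the ring double bond of the reactant. C1 is bonded to C8, and C6 is bonded to C3. C8 and C3 each carry one hydrogen. Two links run between C8 and C3: a chain of two methylene groups, and the ketone carbon C5, which carries O9 as its carbonyl oxygen. The six-membered carbon ring of the reactant holds one double bond and has the ketone carbon as a one-atom link across it.

Now the change. C8-C5 breaks and C3-C5 breaks, and C5 departs with O9 as a free molecule of carbon monoxide, with C5-O9 drawn there as a triple bond. In the ring, C8-C1 rises to a double bond, C6-C3 rises to a double bond, and C1-C6 drops to a single bond. C3, C6, C1 and C8 now make up a diene, with C6 and C1 at its inner positions and C3 and C8 as its ends, each end bearing one hydrogen.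

Of this reaction's class 53 reactions are computed by us and summarised on a card (the numbers of one class's reactions, counted together); each is, as drawn, a cheletropic loss of carbon monoxide from a cyclic ketone to a diene; these reactions all start from a norborn-2-en-7-one with hydrogen or a methoxy, methoxycarbonyl, methyl, phenyl or trifluoromethyl group on a double-bond carbon of the ring; in all they have 14 to 20 non-hydrogen atoms. Among the card's reactions the group on the other double-bond carbon changes. The setting: electronic energy, ωB97M-V/def2-TZVP//B3LYP-D3(BJ)/def2-SVP, the gas phase; a barrier is measured from the minimum at the reactant end of the path. Eight of ten barriers of the card lie between 36.0 kcal/mol and 39.9 kcal/mol; the median is 37.9 kcal/mol. As an estimate for a member left out, the median of the others has a mean absolute error of 1.2 kcal/mol; for 81% of the members it lies within two kcal/mol. The estimate for this reaction is 37.9 kcal/mol: the median of the members beside it. Calculated, this reaction's barrier is 34.0 kcal/mol. Among the card's barriers this one lies under the lower end of the span that holds eight of ten. The estimate missed by 3.9 kcal/mol, too high; that is larger than the card's mean error of 1.2 kcal/mol. The two breaking bonds go by length on the card: the shorter of each reaction with the shorter ones, the longer with the longer; at the saddle point, in eight of ten of the card's reactions the shorter breaking bond (C8-C5 here) measures between 2.03 Å and 2.10 Å; the card's estimate is 2.07 Å, the calculated length 2.10 Å; in eight of ten of the card's reactions the longer breaking bond (C3-C5 here) measures between 2.11 Å and 2.23 Å; the card's estimate is 2.14 Å, the calculated length 2.11 Å.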